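`F[C:6]1=[CH:4][CH2:1][CH:8]=[CH:11][CH2:7]1>>F[c:6]1[cH:4][cH:1][cH:8][cH:11][cH:7]1.[H][H]`

`Clc1ccccc1[C:6]1=[CH:4][CH2:1][CH:8]=[CH:11][CH2:7]1>>Clc1ccccc1-[c:6]1[cH:4][cH:1][cH:8][cH:11][cH:7]1.[H][H]`

Read from left to right, both reactions drawn here are of one class: each is a loss of dihydrogen from a cyclohexa-1,4-diene to an arene.

The two structures differ at one position: C6 carries a fluorine atom in the fluoro member and a 2-chlorophenyl group in the 2-chlorophenyl member. Within that group, the chlorine stands on the ring carbon adjacent to the one bonded to C6. Each reactant is a six-membered carbon ring with two carbon-carbon double bonds and two methylene units. Read round the ring from the substituted atom, the sequence is C6, C4, C1, C8, C11, C7, with the double bonds drawn at C4-C6 and C11-C8. The methylene carbons C1 and C7 are separated by two ring atoms on either side. In both reactions H1-C1 breaks, C7-H7 breaks and H1-H7 forms. The varied group stands on neither of these two carbons: C6 is bonded directly to C7, and C4 separates it from C1. The bond that joins the group to C6 is drawn intact on both sides. The ring of the product is a benzene ring: fluorobenzene for the fluoro member, and for the 2-chlorophenyl member a biaryl with the 2-chlorophenyl group on C6.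

Every barrier below is an electronic energy at B3LYP-D3(BJ)/def2-SVP; no lower barrier is named where the two lie within 1.0 kcal/mol; one set of geometries, from the gas phase, serves both media; either member's barrier starts from the reactant at its lowest located minimum.

In the gas phase the barrier is 50.2 kcal/mol for the fluoro member and 46.7 kcal/mol for the 2-chlorophenyl member; the 2-chlorophenyl member's is the lower by 3.5 kcal/mol.

For the fluoro member the barrier in a conductor-like polarizable continuum model of toluene is 50.1 kcal/mol, for the 2-chlorophenyl member it is 46.4 kcal/mol; the 2-chlorophenyl member's is the lower by 3.7 kcal/mol.

Between the gas phase and the conductor-like model of toluene the two barriers move by -0.1 kcal/mol (the fluoro member) and -0.3 kcal/mol (the 2-chlorophenyl member); the gap between the two, counted as the 2-chlorophenyl member's barrier less the fluoro member's, changes from -3.5 kcal/mol to -3.7 kcal/mol, by 0.2 kcal/mol.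

Among 107 counted pairs that 71 reactions of the class form, by size, the median move is 0.2 kcal/mol for a barrier and 0.1 kcal/mol for a gap, and eight gaps of ten move by 0.1 kcal/mol or less; where the gap is called in the gas phase, in 45 pairs, the order holds in the conductor-like model of toluene in 44, turns in none and is too close to call in 1; the count takes in this pair too.

With a further pair of the class in view, the gap in the gas phase stands for the gap in the conductor-like model of toluene, give or take 0.1 kcal/mol in eight cases of ten; against a gap's 0.1 kcal/mol, a barrier's own median move is 0.2 kcal/mol: twice as much or more; what is counted is what the change of medium does to a pair's gap, not the error of the continuum model.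

This pair's gap moves by 0.2 kcal/mol, beyond the allowance of 0.1 kcal/mol; the 2-chlorophenyl member has the lower barrier in the gas phase and in the conductor-like model of toluene alike: the order holds.

How often such an estimate holds was counted on some computed cases of the class; for further cases it may hold less often.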